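`Cl[C:5]#[N+:7][N-:1]c1ccccc1.C1COC([C:2]#[N:4])O1`

The one position that varies in this series is the group on C2, the carbon of the cyano group in the second reactant. Four groups are tried there: 1,3-dioxolan-2-yl, propyl, 3-chlorophenyl and 3,5-difluorophenyl. The partners that carry them are `N#CC1OCCO1`, `CCCC#N`, `N#Cc1cccc(Cl)c1` and `N#Cc1cc(F)cc(F)c1`. Each meets the same molecule, `ClC#[N+][N-]c1ccccc1`, and nothing in that molecule changes from member to member.

It helps to start from one case drawn in full, with labels on the reacting atoms: `Cl[C:5]#[N+:7][N-:1]c1ccccc1.C1COC([C:2]#[N:4])O1>>Cl[c:5]1[n:7][n:1](-c2ccccc2)[c:2](C2OCCO2)[n:4]1`. On the left side, C5 bears the chlorine and is drawn with a triple bond to N7, which carries the formal positive charge. N7 is joined to N1, which carries the formal negative charge and the phenyl ring. In the cyano partner, C2 is drawn with a triple bond to N4. On the right side, two bonds have formed, C5-N4 and N1-C2, and no bond is drawn as breaking. The product `Cl[c:5]1[n:4][c:2](C2OCCO2)[n:1](-c2ccccc2)[n:7]1` has a ring of five atoms running C5, N7, N1, C2, N4 and back to C5, with the chlorine on C5, the phenyl ring on N1 and the varied group on C2. The drawn change is the same in all four members, and in each of them the reacting atoms form a ring of five atoms at the transition state.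

What differs sits on C2 alone, directly on an atom that takes up a new bond. In every member N4 bonds to C5 and C2 bonds to N1, and the size of the ring does not vary. The members can therefore be grouped only by what is joined to C2. In two of them that is a saturated carbon. In the 1,3-dioxolan-2-yl member this carbon belongs to a ring of five atoms and bears both ring oxygens, while in the propyl member it is the methylene end of an open chain of three carbons. In the other two members a benzene ring is joined to C2. The 3-chlorophenyl member has its chlorine on a ring carbon two bonds from the point of attachment, and the 3,5-difluorophenyl member has a fluorine on each of the two such carbons. The ring carbons next to the point of attachment carry hydrogen in both.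

Questions stand open at this point. How high is the barrier for each member? How long are the two new bonds at the transition state? And which other quantity changes from member to member along with the barrier?

The barrier comes first. The level is ωB97M-V/def2-TZVP//B3LYP-D3(BJ)/def2-SVP in the gas phase, the energies are given in electronic energy and a barrier is counted from the separated molecules, unless something else is named. For the two members with a saturated carbon on C2, the barrier in electronic energy above the separated molecules at ωB97M-V/def2-TZVP//B3LYP-D3(BJ)/def2-SVP in the gas phase for the 1,3-dioxolan-2-yl member, 4.6 kcal/mol, is lower than that for the propyl member, 6.9 kcal/mol. For the two members with a benzene ring on C2, the barrier in electronic energy above the separated molecules at ωB97M-V/def2-TZVP//B3LYP-D3(BJ)/def2-SVP in the gas phase for the 3-chlorophenyl member, 5.7 kcal/mol, and that for the 3,5-difluorophenyl member, 5.4 kcal/mol, are about the same. Over all four, the calculation spans a range of 2.3 kcal/mol between the lowest and the highest value of the barrier in electronic energy above the separated molecules at ωB97M-V/def2-TZVP//B3LYP-D3(BJ)/def2-SVP in the gas phase in the series.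

The discussion now moves from energies to the geometry of the saddle point, where each of the two new bonds has a length of its own. At the cyano nitrogen, in rising order of the length of C5-N4 at the transition state: the 3-chlorophenyl member, 2.09 Å, and the 3,5-difluorophenyl member, 2.10 Å, and the propyl member, 2.11 Å, about the same; the 1,3-dioxolan-2-yl member, 2.19 Å. At the cyano carbon, in rising order of the length of N1-C2 at the transition state: the 1,3-dioxolan-2-yl member, 2.30 Å; the propyl member, 2.39 Å, and the 3,5-difluorophenyl member, 2.40 Å, and the 3-chlorophenyl member, 2.41 Å, about the same.

Length is one measure of a bond under construction, and bond order is another. By bond order is meant the Wiberg bond order in the IAO basis, at B3LYP-D3(BJ)/def2-SVP. How far has each new bond come at the transition state? Beginning with the member that has the ring oxygens, C5-N4 has made 18% of its change in bond order at the transition state of the 1,3-dioxolan-2-yl member, and N1-C2 has made 15% of its change in bond order. At the transition state of the 1,3-dioxolan-2-yl member, C5-N4 and N1-C2 are about equally far along. Turning to the open chain, C5-N4 has made 21% of its change in bond order at the transition state of the propyl member, and N1-C2 has made 13% of its change in bond order. In the optimised structures with a benzene ring on C2, C5-N4 has made 22% of its change in bond order at the transition state of the 3-chlorophenyl member, and N1-C2 has made 13% of its change in bond order. For the remaining member, C5-N4 has made 21% of its change in bond order at the transition state of the 3,5-difluorophenyl member, and N1-C2 has made 13% of its change in bond order. As for where the saddle point lies on the path, the transition state is early in all four members.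

One quantity is still open, and it belongs to the two ends of the path: the reaction energy of the whole ring closure. In rising order of the reaction energy in electronic energy between the separate, relaxed molecules of the two sides at ωB97M-V/def2-TZVP//B3LYP-D3(BJ)/def2-SVP in the gas phase: the 1,3-dioxolan-2-yl member, -91.9 kcal/mol; the 3,5-difluorophenyl member, -89.3 kcal/mol, and the 3-chlorophenyl member, -88.8 kcal/mol, about the same; the propyl member, -87.0 kcal/mol. Does the reaction energy go along with the barrier in these four members?

Among the four members, in every pair that differs in both, the lower barrier in electronic energy above the separated molecules at ωB97M-V/def2-TZVP//B3LYP-D3(BJ)/def2-SVP in the gas phase goes with the lower reaction energy between the separate, relaxed molecules of the two sides.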